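What is the barrier of the step below, and what value does it take in each kind of energy?

The reactant `Fc1c(F)c(F)c(-[c:8]2cc[c:3]([O:4][CH2:5][CH:9]=[CH2:2])[cH:7][cH:10]2)c(F)c1F` is a benzene ring with an allyl ether oxygen, O4, on C3 and a pentafluorophenyl group on C8, para to it. O4 is joined to the methylene carbon C5; C5 carries C9, and C9 is doubly bonded to the terminal carbon C2. Next to C3 stands the ring carbon C7, which bears a hydrogen, and C10 lies between C7 and C8. The product is `Fc1c(F)c(F)c([C:8]2=[CH:10][C@H:7]([CH2:2][CH:9]=[CH2:5])[C:3](=[O:4])C=C2)c(F)c1F`. Here C3 is a ketone carbon, C7 is a saturated ring carbon that holds the allyl chain through C2, and the pentafluorophenyl group stays on C8.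

Reading the two structures side by side, C7-C2 forms and O4-C5 breaks. C3-O4, C5-C9 and C10-C8 each rise to a double bond, while C7-C3, C7-C10 and C9-C2 each drop to a single bond. The step drawn here, read from left to right, is a Claisen-type [3,3]-sigmatropic rearrangement of an allyl vinyl or allyl aryl ether, sulfide or amine. At the transition state, C2, C9, C5, O4, C3 and C7 form a six-membered boat-shaped ring, and C10 and C8 lie outside it.

How high does this saddle point stand above the reactant, and how far does that height move from one kind of energy to the next? Where does the step end?

Energies are given in electronic energy at ωB97M-V/def2-TZVP//B3LYP-D3(BJ)/def2-SVP in the gas phase, unless something else is named, and a barrier is counted from the reactant at its lowest located minimum. In the calculation the step crosses a barrier in electronic energy above the reactant at its lowest located minimum at ωB97M-V/def2-TZVP//B3LYP-D3(BJ)/def2-SVP in the gas phase that comes to 45.0 kcal/mol.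

Zero-point vibration is the next term to take in. With it the step faces a barrier in electronic energy with zero-point energy above the reactant at its lowest located minimum at ωB97M-V/def2-TZVP//B3LYP-D3(BJ)/def2-SVP in the gas phase that comes to 43.2 kcal/mol.

The next correction brings a barrier in enthalpy above the reactant at its lowest located minimum at ωB97M-V/def2-TZVP//B3LYP-D3(BJ)/def2-SVP in the gas phase that comes to 43.0 kcal/mol.

Free energy follows, at first with every vibration treated as harmonic. The step then faces a barrier in free energy (harmonic, 1 atm) above the reactant at its lowest located minimum at ωB97M-V/def2-TZVP//B3LYP-D3(BJ)/def2-SVP in the gas phase that comes to 43.8 kcal/mol.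

The low vibrational modes can also be handled in a separate way. That treatment brings a barrier in free energy (low modes after Grimme, 1 atm) above the reactant at its lowest located minimum at ωB97M-V/def2-TZVP//B3LYP-D3(BJ)/def2-SVP in the gas phase that comes to 43.5 kcal/mol.

A standard state is the reference pressure or concentration to which the free energy of a species refers, and for a dissolved species it is a concentration. With that reference and harmonic modes, the step faces a barrier in free energy (harmonic, 1 M) above the reactant at its lowest located minimum at ωB97M-V/def2-TZVP//B3LYP-D3(BJ)/def2-SVP in the gas phase that comes to 43.8 kcal/mol. With the separate treatment of the low modes, the same reference brings a barrier in free energy (low modes after Grimme, 1 M) above the reactant at its lowest located minimum at ωB97M-V/def2-TZVP//B3LYP-D3(BJ)/def2-SVP in the gas phase that comes to 43.5 kcal/mol.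

The remaining question is where the step leads. The path from `C=CCOc1ccc(-c2c(F)c(F)c(F)c(F)c2F)cc1` to `C=CC[C@H]1C=C(c2c(F)c(F)c(F)c(F)c2F)C=CC1=O` has a reaction energy of 11.5 kcal/mol in electronic energy between the minima at the two ends of the path at ωB97M-V/def2-TZVP//B3LYP-D3(BJ)/def2-SVP in the gas phase. A second value for these two ends is a reaction energy of 13.1 kcal/mol in electronic energy between the minima at the two ends of the path at B3LYP-D3(BJ)/def2-SVP in the gas phase.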